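A forecaster looking at this reaction had the structures, the list of bonds that change, and the name of the method to go on. It could see no energy, no distance and no charge from the calculation.

The drawing of `CC(=O)c1ccc([C@@H:9]2[CH:1]=[CH:3][CH2:2][S:4]2(=O)=O)cc1` offers a five-membered ring made of S4, C9, C1, C3 and C2. S4 carries two oxygens. A double bond joins C1 and C3, C2 is a plain methylene end, and C9 holds one hydrogen and a benzene ring with an acetyl group at the para position. The products are the open-chain diene `C=C/C=C/c1ccc(C(C)=O)cc1` and sulfur dioxide, `O=S=O`. As drawn, from left to right, this step is a cheletropic loss of sulfur dioxide from a 3-sulfolene to a diene.

Reading the drawing bond by bond, C9-S4 and C2-S4 break, C9-C1 rises to a double bond, C3-C2 rises to a double bond, and C1-C3 drops to a single bond. Sulfur leaves with both of its oxygens, and the four ring carbons stay linked as a chain with the aryl ring on one end. The drawing alone gives no height for the climb and no stretch for the two bonds to sulfur.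

The forecaster reasoned that the two ends of the sulfur unit would be unequal. It thought a radical or partial charge developing at C9 would spread into the aryl ring and on into the carbonyl. It expected C9-S4 to stretch further at the transition state than C2-S4, the bond to the plain methylene end. The forecaster thought the aryl group would bring the barrier somewhat below that of an unsubstituted ring. It still expected a demanding thermal step because two bonds to sulfur would have to be substantially broken before the diene stabilisation came back. The forecaster concluded that the transition state would sit midway between reactant and products because sulfur dioxide would leave easily as a stable molecule and the double bonds would shift smoothly. It pictured both carbon-sulfur bonds well stretched at that point, with neither yet severed.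

Now to the calculation. It locates a saddle point with a single imaginary frequency of 289i cm-1, and the path has a single stage. Looking at the motion itself, of the stretching of the two breaking bonds in the imaginary mode, C2-S4 makes up 68%.

The ring has C9-S4 measuring 1.89 Å at the reactant end of the path and C2-S4 measuring 1.84 Å. Going to the saddle point, the optimised structure has C9-S4 measuring 2.42 Å at the transition state. The forecast of 2.55 Å for C9-S4 was 0.13 Å too long, which counts as a hit. The bond to the methylene end comes next, with C2-S4 measuring 2.21 Å. The forecast of 2.30 Å for C2-S4 was 0.09 Å too long, which counts as a hit.

Next come the atoms at the ends of those bonds. Charges are IAO charges and bond orders are Wiberg bond orders in the IAO basis, at B3LYP-D3(BJ)/def2-SVP. S4 carries 1.89 e on S4 at the reactant end of the path, then 1.52 e on S4 at the transition state. C9 has -0.29 e on C9 at the reactant end of the path, then -0.16 e on C9 at the transition state. C2 has -0.44 e on C2 at the reactant end of the path, then -0.35 e on C2 at the transition state.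

How far have the bonds come by the saddle point? The two bonds to sulfur stand at a C9-S4 bond order of 0.28 and a C2-S4 bond order of 0.41. The carbon chain shows a C9-C1 bond order of 1.33, a C3-C2 bond order of 1.33 and a C1-C3 bond order of 1.53. C9-S4 has made 62% of its change in bond order, and C2-S4 has made 46% of its change in bond order. The two breaking bonds have made 54% of their change in bond order on average, alongside a synchronicity of 0.85 at the transition state. The blind forecast that the transition state would be central holds: the transition state is central.

That leaves the energy of the step. What follows is electronic energy at B3LYP-D3(BJ)/def2-TZVP on geometries from B3LYP-D3(BJ)/def2-SVP in the gas phase wherever nothing else is named, with each barrier counted from the minimum at the reactant end of the path. The step as a whole comes with a 3.6 kcal/mol reaction energy in electronic energy between the minima at the two ends of the path at B3LYP-D3(BJ)/def2-TZVP//B3LYP-D3(BJ)/def2-SVP in the gas phase. The climb to the saddle point comes out as a 19.5 kcal/mol barrier in electronic energy above the minimum at the reactant end of the path at B3LYP-D3(BJ)/def2-TZVP//B3LYP-D3(BJ)/def2-SVP in the gas phase. The blind forecast of 31.0 kcal/mol for the barrier in electronic energy above the minimum at the reactant end of the path at B3LYP-D3(BJ)/def2-TZVP//B3LYP-D3(BJ)/def2-SVP in the gas phase was 11.5 kcal/mol too high. On the same geometries the more reliable ωB97M-V/def2-TZVP gives this step a barrier of 29.4 kcal/mol. For steps of this kind ωB97M-V/def2-TZVP puts the reaction energy about 6 kcal/mol higher than B3LYP-D3(BJ)/def2-TZVP does, which would make it about +10 kcal/mol for this step.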